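`[CH:6]#[N+:1][O-:2].O=C(OCc1ccccc1)[CH:8]=[CH2:9]`

Notes for later, straight from the drawing. On the dipole side, C6 carries a single hydrogen, N1 next to it bears a formal positive charge, and O2 on N1 bears a formal negative charge. On the alkene side, C8 bears the ester group and its neighbour C9 is a bare methylene end. The whole step as drawn: `[CH:6]#[N+:1][O-:2].O=C(OCc1ccccc1)[CH:8]=[CH2:9]>>O=C(OCc1ccccc1)[C@@H:8]1[O:2][N:1]=[CH:6][CH2:9]1`. As drawn, from left to right, this step is a 1,3-dipolar cycloaddition of a nitrile oxide to an alkene. C6-C9 and O2-C8 form in this step, while C9-C8 drops to a single bond and C6-N1 drops to a double bond.

The forecaster reasoned that the ester group would lower the empty orbital of the alkene and help the filled orbital of the dipole interact with it. It reasoned that nothing would hinder the approach of the small dipole. The forecaster concluded that the barrier should stay down on both counts. For the energy of the whole step, the forecaster reasoned that the step would trade the carbon-carbon pi bond of the alkene and a weak nitrogen-oxygen pi bond for two new sigma bonds, but it was mistaken about the dipole, which as drawn gives up a carbon-nitrogen pi bond instead. It expected that exchange to be strongly downhill. It thought that lost conjugation of the ester would slightly reduce that release.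

On to the calculation. Unless the sentence names something else, read every energy as electronic energy at ωB97M-V/def2-TZVP on geometries from B3LYP-D3(BJ)/def2-SVP in the gas phase and every barrier as measured from the separated molecules. The calculation gives an 11.5 kcal/mol barrier in electronic energy above the separated molecules at ωB97M-V/def2-TZVP//B3LYP-D3(BJ)/def2-SVP in the gas phase. The blind forecast of 10.0 kcal/mol for the barrier in electronic energy above the separated molecules at ωB97M-V/def2-TZVP//B3LYP-D3(BJ)/def2-SVP in the gas phase proved 1.5 kcal/mol too low, which counts as a hit.

That is the bare electronic energy, so the next question is what the other kinds of energy make of the same saddle point. Zero-point energy brings a 12.8 kcal/mol barrier in electronic energy with zero-point energy above the separated molecules at ωB97M-V/def2-TZVP//B3LYP-D3(BJ)/def2-SVP in the gas phase. Enthalpy comes in with an 11.9 kcal/mol barrier in enthalpy above the separated molecules at ωB97M-V/def2-TZVP//B3LYP-D3(BJ)/def2-SVP in the gas phase. Free energy enters with a 23.6 kcal/mol barrier in free energy (harmonic, 1 atm) above the separated molecules at ωB97M-V/def2-TZVP//B3LYP-D3(BJ)/def2-SVP in the gas phase. The low-mode treatment after Grimme gives each vibration an entropy between that of a harmonic oscillator and that of a free rotor, closer to the rotor the softer the vibration, and it keeps zero-point energy and enthalpy harmonic. That treatment gives a 24.4 kcal/mol barrier in free energy (low modes after Grimme, 1 atm) above the separated molecules at ωB97M-V/def2-TZVP//B3LYP-D3(BJ)/def2-SVP in the gas phase. The other standard state gives a 22.5 kcal/mol barrier in free energy (low modes after Grimme, 1 M) above the separated molecules at ωB97M-V/def2-TZVP//B3LYP-D3(BJ)/def2-SVP in the gas phase.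

Now the method, with the geometries left alone. Level after level on the same structures (the saddle point and the minima on both sides, from B3LYP-D3(BJ)/def2-SVP), the barrier in electronic energy above the separated molecules in the gas phase reads 6.5 kcal/mol at B3LYP-D3(BJ)/def2-SVP, 5.3 kcal/mol at B3LYP-D3(BJ)/6-31G(d), 11.9 kcal/mol at M06-2X/6-311+G(d,p), 13.5 kcal/mol at M06-2X/def2-TZVP and 11.5 kcal/mol at ωB97M-V/def2-TZVP.

Solvent comes last. Going from the gas phase to the SMD (solvation model based on density) continuum model of acetonitrile at B3LYP-D3(BJ)/def2-SVP, in electronic energy, moves the barrier, counted from the separated molecules, by 0.5 kcal/mol: the two values count as about the same.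

Last, where the step leads. The path closes with a reaction energy of -38.8 kcal/mol in electronic energy between the minima at the two ends of the path at ωB97M-V/def2-TZVP//B3LYP-D3(BJ)/def2-SVP in the gas phase. The two sides stand at a reaction energy of -46.6 kcal/mol in electronic energy between the separate, relaxed molecules of the two sides at ωB97M-V/def2-TZVP//B3LYP-D3(BJ)/def2-SVP in the gas phase. The blind forecast of -44.0 kcal/mol for the reaction energy in electronic energy between the separate, relaxed molecules of the two sides at ωB97M-V/def2-TZVP//B3LYP-D3(BJ)/def2-SVP in the gas phase proved 2.6 kcal/mol too high.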